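`CC(C)/[CH:1]=[S+:9]/[O-:2].CC[C:6](C)=[CH2:8]>>CC[C@@:6]1(C)[C@H:1](C(C)C)[S:9][O:2][CH2:8]1`

`CC(C)/[CH:1]=[S+:9]/[O-:2].C[C:6](C(F)(F)F)=[CH2:8]>>CC(C)[C@@H:1]1[S:9][O:2][CH2:8][C@@:6]1(C)C(F)(F)F`

The two reactions drawn here belong to one class: read from left to right, each is a 1,3-dipolar cycloaddition of a sulfine (a thiocarbonyl oxide) to an alkene.

The ethyl member and the trifluoromethyl member share one sulfine: C1 carries an isopropyl group and one hydrogen and is double-bonded to S9, which bears the formal positive charge and holds O2, the site of the formal negative charge. They also share the frame of the alkene, a double bond C6-C8 in which C8 is a bare methylene end and C6 carries a methyl group. In both reactions two bonds form: C1-C6 forms between the sulfine carbon and the substituted alkene carbon, and O2-C8 forms between the oxygen and the methylene end. C1-S9 drops to a single bond, and C6-C8 drops to a single bond. The one group that is changed is the remaining substituent on C6: an ethyl group in the ethyl member, a trifluoromethyl group in the trifluoromethyl member. It sits directly on a reacting atom, C6, one end of the new C1-C6 bond. Each product is a neutral ring of five atoms, with C1, S9, O2, C8 and C6 around the ring and sulfur and oxygen adjacent. C1 keeps its isopropyl group, and C6 is bonded to four carbons.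

No lower barrier is named where the two lie within 1.0 kcal/mol; the zero of both barriers is the separated molecules; each structure is the one optimised at B3LYP-D3(BJ)/def2-SVP, whatever the level of its energy; electronic energy and the gas phase hold for every barrier here.

At B3LYP-D3(BJ)/def2-SVP one finds a barrier of 12.4 kcal/mol for the ethyl member and of 8.5 kcal/mol for the trifluoromethyl member: the two lie 3.9 kcal/mol apart, and the trifluoromethyl member has the lower barrier.

At ωB97M-V/def2-TZVP the calculation gives 24.0 kcal/mol for the ethyl member and 20.8 kcal/mol for the trifluoromethyl member, a gap of 3.2 kcal/mol with the trifluoromethyl member as the lower.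

The change from B3LYP-D3(BJ)/def2-SVP to ωB97M-V/def2-TZVP moves the ethyl member's barrier by +11.6 kcal/mol and the trifluoromethyl member's by +12.3 kcal/mol; the gap between the two, counted as the trifluoromethyl member's barrier less the ethyl member's, changes from -3.9 kcal/mol to -3.2 kcal/mol, by 0.7 kcal/mol.

Among 436 counted pairs that 356 reactions of the class form, by size, the median move is 11.6 kcal/mol for a barrier and 0.7 kcal/mol for a gap, and eight gaps of ten move by 1.1 kcal/mol or less; 297 of the pairs have a gap that is called at B3LYP-D3(BJ)/def2-SVP: at ωB97M-V/def2-TZVP the order is kept in 249 of these, turned round in none and too close to call in 48; this pair is one of those counted.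

For a further pair of this class, carry the gap over from B3LYP-D3(BJ)/def2-SVP to ωB97M-V/def2-TZVP unchanged and allow 1.1 kcal/mol, which covers eight cases of ten; the barriers themselves move at least twice as far: 11.6 kcal/mol in the median against 0.7 kcal/mol; none of these numbers says how accurate either level is.

This pair's own move of the gap, 0.7 kcal/mol, lies within the 1.1 kcal/mol of eight in ten; and the order stands: the lower barrier is the trifluoromethyl member's at B3LYP-D3(BJ)/def2-SVP and at ωB97M-V/def2-TZVP.

How often such an estimate holds was counted on some computed cases of the class; for further cases it may hold less often.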